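`c1ccc([N-:1][N+:2]#[CH:7])cc1.CCO[C:4]#[CH:9]>>CCO[c:4]1[n:1](-c2ccccc2)[n:2][cH:7][cH:9]1`

`c1ccc([N-:1][N+:2]#[CH:7])cc1.COC[C:4]#[CH:9]>>COC[c:4]1[n:1](-c2ccccc2)[n:2][cH:7][cH:9]1`

As drawn, from left to right, either reaction is a 1,3-dipolar cycloaddition of a nitrile imine to an alkyne.

One change separates the two: the group on C4. In the ethoxy member C4 carries an ethoxy group, joined through its oxygen; in the methoxymethyl member it carries a methoxymethyl group, joined through a methylene carbon, with the ether oxygen one atom out from there. The rest of the drawing is shared. The dipole partner is the same molecule in both: a phenyl ring on N1, N1 bonded to N2, and N2 triply bonded to C7, which bears one hydrogen. Formal charges: minus on N1, plus on N2. The other partner is a terminal alkyne in both, with C4 triply bonded to C9 and one hydrogen on C9. Two bonds form, C7-C9 and N1-C4, and no bond breaks as drawn. The changed group sits on C4 itself, an atom that gains a bond. Each product is a pyrazole: a ring of five atoms, N1, N2, C7, C9 and C4, with the phenyl ring on N1 and the ethoxy or methoxymethyl group on the neighbouring C4.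

The kind of energy and the level stay the same throughout: electronic energy, at B3LYP-D3(BJ)/def2-SVP; a barrier means, for both members, the height above the separated molecules; gaps of 1.0 kcal/mol or less are left uncalled; each structure is the one optimised in the gas phase, and the solvent model is laid on it by a single point.

In the gas phase the barrier is 4.4 kcal/mol for the ethoxy member and 2.9 kcal/mol for the methoxymethyl member, a gap of 1.5 kcal/mol with the methoxymethyl member as the lower.

For the ethoxy member the barrier in a conductor-like polarizable continuum model of toluene is 5.5 kcal/mol, for the methoxymethyl member it is 3.7 kcal/mol; the methoxymethyl member's is the lower by 1.8 kcal/mol.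

Set against the gas phase, the conductor-like model of toluene moves the ethoxy member's barrier by +1.1 kcal/mol and the methoxymethyl member's by +0.8 kcal/mol; the gap between the two, counted as the methoxymethyl member's barrier less the ethoxy member's, changes from -1.5 kcal/mol to -1.8 kcal/mol, by 0.3 kcal/mol.

Across 35 counted pairs of 56 reactions in this class, by size, the median move is 1.0 kcal/mol for a barrier and 0.3 kcal/mol for a gap, and eight gaps of ten move by 0.5 kcal/mol or less; 20 of the pairs have a gap that is called in the gas phase: in the conductor-like model of toluene the order is kept in 17 of these, turned round in none and too close to call in 3; this pair is among those counted.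

For a further pair of this class, carry the gap over from the gas phase to the conductor-like model of toluene unchanged and allow 0.5 kcal/mol, which covers eight cases of ten; the barriers themselves move at least twice as far: 1.0 kcal/mol in the median against 0.3 kcal/mol; how true the continuum model is lies outside these numbers.

With 0.3 kcal/mol, the move of this pair's gap lies within the 0.5 kcal/mol that eight of ten keep; and the order stands: the lower barrier is the methoxymethyl member's in the gas phase and in the conductor-like model of toluene.

How often such an estimate holds was counted on some computed cases of the class; for further cases it may hold less often.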